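`C/[CH:1]=[CH:3]/[CH:4]=[CH:2]/Cl.c1coc([CH:7]=[O:8])n1`

What does exchanging the chlorine on C2 of the diene for an acetoxy group do to the barrier and the transition state of this ring-forming reaction with the oxazole aldehyde?

In the chloro member, drawn as `C/[CH:1]=[CH:3]/[CH:4]=[CH:2]/Cl.c1coc([CH:7]=[O:8])n1>>C[C@H:1]1[CH:3]=[CH:4][C@@H:2](Cl)[O:8][C@H:7]1c1ncco1`, C1 bears the methyl group, C2 bears the chlorine, and C7 is the aldehyde carbon on the oxazole ring, with O8 as its oxygen. In the acetoxy member the diene is `C/[CH:1]=[CH:3]/[CH:4]=[CH:2]/OC(C)=O`: the acetoxy group sits on C2 through its oxygen, and the methyl group stays on C1. In both members C1-C7 forms and C2-O8 forms, and a six-membered ring closes. C3-C4 rises to a double bond, while C1-C3, C4-C2 and C7-O8 drop to single bonds. The one change therefore sits on C2, an atom that gains a new bond. Both members have an endo transition state.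

From the structures one would expect C7 to be strongly electrophilic, with the diene supplying the electron density. The forecaster reasoned that the acetoxy oxygen would donate a lone pair and concentrate nucleophilic character at C1. It thought that chlorine would be a much poorer donor and that its inductive pull would drain the diene. An oxygen on C2 should also stabilize developing positive character there better than chlorine. The forecaster concluded that the acetoxy member should have the lower barrier, and it guessed a margin for the gap.

Energies are given in electronic energy at ωB97M-V/def2-TZVP//B3LYP-D3(BJ)/def2-SVP in the gas phase and a barrier is counted from the separated molecules, unless something else is named. The blind forecast that the acetoxy member would have the lower barrier holds: the barrier in electronic energy above the separated molecules at ωB97M-V/def2-TZVP//B3LYP-D3(BJ)/def2-SVP in the gas phase for the acetoxy member, 17.0 kcal/mol, is lower than that for the chloro member, 21.6 kcal/mol. From one member to the other, the barrier in electronic energy above the separated molecules at ωB97M-V/def2-TZVP//B3LYP-D3(BJ)/def2-SVP in the gas phase of the acetoxy member lies 4.6 kcal/mol below that of the chloro member. On the size of that gap, the blind forecast of 2.5 kcal/mol for the gap by which the acetoxy member would lie below the other, both barriers taken in electronic energy above the separated molecules at ωB97M-V/def2-TZVP//B3LYP-D3(BJ)/def2-SVP in the gas phase, came out 2.1 kcal/mol too small.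

The transition states come next. The group stands on C2. The bond to look at is C2-O8, then C1-C7. The bond orders are of Wiberg's kind, in the IAO basis, at B3LYP-D3(BJ)/def2-SVP. The two members are about the same in the C1-C7 distance, the C2-O8 distance, the mean share of their change in bond order that the two forming bonds have made and the synchronicity, all at the transition state. Along the path, the transition state is central in both members.

The step ends at the ring product, and the reaction energy in electronic energy between the separate, relaxed molecules of the two sides at ωB97M-V/def2-TZVP//B3LYP-D3(BJ)/def2-SVP in the gas phase for the chloro member, -29.0 kcal/mol, is higher than that for the acetoxy member, -30.9 kcal/mol. For comparison, the barrier in electronic energy above the separated molecules at B3LYP-D3(BJ)/def2-SVP in the gas phase for the chloro member, 17.5 kcal/mol, is higher than that for the acetoxy member, 13.1 kcal/mol.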